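`O=S(=O)(c1ccccc1)[N:6]=[N+:8]=[N-:7].C[C:1]#[C:4]Br>>C[c:1]1[n:7][n:8][n:6](S(=O)(=O)c2ccccc2)[c:4]1Br`

`CC(C)(C)[N:6]=[N+:8]=[N-:7].C[C:1]#[C:4]Br>>CC(C)(C)[n:6]1[n:8][n:7][c:1](C)[c:4]1Br`

Each of the two reactions drawn here, read from left to right, is a 1,3-dipolar cycloaddition of an azide to an alkyne.

The phenylsulfonyl member and the tert-butyl member share one alkyne, a propyne with bromine on its terminal carbon. Its triple bond joins C1, which carries the methyl group, to C4, which carries the bromine. Both members also share the azide unit, a chain of three nitrogens in the order N6, N8, N7. As drawn, N8 bears a formal positive charge and N7 a formal negative charge, and N6 is the nitrogen that carries the substituent. Two bonds form in each reaction: N6-C4 and N7-C1. No bond breaks as drawn, and the three nitrogens remain linked in the order N6, N8, N7. C4 and C1 also remain bonded to each other, now as members of a ring.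

The one group that is changed stands directly on N6, an atom that gains a bond. In the phenylsulfonyl member, N6 is attached to a sulfur that carries two oxygens and a phenyl ring. In the tert-butyl member, N6 is attached to a carbon that carries three methyl groups. Each product is a triazole, a ring of five atoms running N6, N8, N7, C1, C4. In this ring, the changed group stays on N6, the bromine on C4 and the methyl group on C1.

All barriers here are electronic energies in the gas phase; the two barriers have the same kind of zero: the separated molecules; both levels use one set of geometries, optimised at B3LYP-D3(BJ)/def2-SVP; at 1.0 kcal/mol or less a gap counts as too close to call.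

At B3LYP/def2-SVP, the phenylsulfonyl member has a barrier of 25.2 kcal/mol and the tert-butyl member one of 24.0 kcal/mol: the tert-butyl member has the lower barrier, by 1.2 kcal/mol.

The phenylsulfonyl member comes to a barrier of 16.2 kcal/mol at B3LYP-D3(BJ)/def2-SVP, the tert-butyl member to one of 16.3 kcal/mol, a gap of 0.1 kcal/mol: too close to call.

From B3LYP/def2-SVP to B3LYP-D3(BJ)/def2-SVP the phenylsulfonyl member's barrier moves by -9.0 kcal/mol and the tert-butyl member's by -7.7 kcal/mol; the tert-butyl member's barrier less the phenylsulfonyl member's makes a gap of -1.2 kcal/mol before the change and of +0.1 kcal/mol after, a move of 1.3 kcal/mol.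

Over 420 counted pairs, made of 327 reactions of this class, the sizes of the moves have these medians: 6.4 kcal/mol for a barrier, 0.6 kcal/mol for a gap; for eight of ten gaps the move is 1.4 kcal/mol or less; of the 213 pairs whose gap is called at B3LYP/def2-SVP, the order at B3LYP-D3(BJ)/def2-SVP is the same in 163, the reverse in 7 and too close to call in 43; this pair is among those counted.

As for a further pair of this class, the estimate of the gap at B3LYP-D3(BJ)/def2-SVP is the gap at B3LYP/def2-SVP, to within 1.4 kcal/mol in eight cases of ten; a barrier by itself moves by 6.4 kcal/mol in the median, at least twice as far as a gap (0.6 kcal/mol); none of these numbers says how accurate either level is.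

This pair's own move of the gap, 1.3 kcal/mol, lies within the 1.4 kcal/mol that covers eight cases of ten; and the order that is called at B3LYP/def2-SVP cannot be called at B3LYP-D3(BJ)/def2-SVP.

How often such an estimate holds was counted on some computed cases of the class; for further cases it may hold less often.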